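Which bonds are made and broken in `CC(=O)[C@]1(C)C[C@@H:5]2[CH:8]=[CH:6][C@H:4]1[N:1]=[N:2]2>>CC(=O)[C@]1(C)C[CH:5]=[CH:8][CH:6]=[CH:4]1.[N:2]#[N:1]`, and how high is the barrier of the step? The step drawn here, read from left to right, is a retro-Diels-Alder loss of dinitrogen from the bridged adduct of an azine and an alkene or allene. C5-N2 and N1-C4 are the two bonds that break, and no bond forms between atoms that were apart in the reactant. The reactant is a bicyclic molecule with C4 and C5 as its bridgeheads, each bearing one hydrogen. Three bridges of two atoms join them: N1 and N2, linked by a double bond; C6 and C8, linked by a double bond and bearing one hydrogen each; and a saturated bridge in which C4 is bonded to a quaternary carbon carrying a methyl and an acetyl group, and C5 to a methylene group. N2-N1 rises to a triple bond and the pair of nitrogens leaves as dinitrogen. C6-C8 drops to a single bond, while C5-C8 and C4-C6 each rise to a double bond. The carbon product is a six-membered ring with these two new double bonds, and C4 and C5 now bear one hydrogen and two ring carbons each. In the steps of this class one molecule passes through the saddle point; either barrier is a height above the reactant at its lowest located minimum; energies, harmonic frequencies and geometries are from B3LYP-D3(BJ)/def2-SVP, gas phase. Vibrations keep half a quantum each even at absolute zero: the zero-point energy; its change on the way to the saddle point goes into the barrier. The electronic barrier of this step, 6.7 kcal/mol, becomes 4.8 kcal/mol with zero-point energy: the correction amounts to -1.9 kcal/mol. With 562 of the class's steps counted the median correction is -1.9 kcal/mol; four in five range from -2.0 kcal/mol to -1.7 kcal/mol; the step told here lies inside that range. The rule to carry over: electronic barrier less 1.9 kcal/mol gives the barrier with zero-point energy, within 0.2 kcal/mol for at least four in five counted steps. Checked on this step itself: 4.8 kcal/mol from the rule, 4.8 kcal/mol from the calculation, a distance of 0.0 kcal/mol, inside the margin.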